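The groups on and next to the reacting atoms can be read from the reaction as drawn: `C[N+:8]([C-:9](C1OCCO1)[CH:1]=[CH2:6])=[CH2:4]>>C[N:8]1[C:9](C2OCCO2)=[CH:1][CH2:6][CH2:4]1`. The step drawn here, read from left to right, is a 1,5-electrocyclisation of a C-vinyl azomethine ylide. On the reactant side, N8 carries the formal positive charge, a methyl group and a double bond to C4, a methylene carbon with two hydrogens. N8 is also singly bonded to C9, which carries the formal negative charge. C9 bears two substituents. One is a dioxolane ring, a five-membered ring of three carbons and two oxygens, attached through the carbon that lies between the two oxygens. The other is a vinyl group, in which C1 carries one hydrogen and C6 is the terminal methylene carbon. The open chain of reacting atoms runs from C4 through N8, C9 and C1 to C6, with a methylene carbon at each end. The product is a neutral cyclic enamine with no formal charges, and N8, C9, C1, C6 and C4 make up its five-membered ring. The one new bond is C4-C6, between the two methylene ends. No connection between atoms is lost. N8-C4 drops to a single bond, and so does C1-C6. C9-C1 rises to a double bond. Reaction energies are differences between the reactant and the product, each at its lowest located minimum; both levels are run on one set of geometries, from B3LYP-D3(BJ)/def2-SVP; all energies are electronic energies in the gas phase. At B3LYP-D3(BJ)/def2-SVP this step's reaction energy is -39.8 kcal/mol; at ωB97M-V/def2-TZVP it is -47.6 kcal/mol, a shift of -7.8 kcal/mol. In this class, with 124 steps counted, shifts run from -8.1 kcal/mol to -3.9 kcal/mol in eight cases of ten, with a median of -6.4 kcal/mol; this step is among those counted and lies inside that span. On a further step of the class, its reaction energy at B3LYP-D3(BJ)/def2-SVP less 6.4 kcal/mol stands for the one at ωB97M-V/def2-TZVP, with a margin of 2.5 kcal/mol (how far that span reaches from its median); such a margin covers the move from one level to the other and says nothing of the error left at the second. Applied to this step, the rule turns -39.8 kcal/mol into -46.2 kcal/mol (less 6.4 kcal/mol), where ωB97M-V/def2-TZVP gives -47.6 kcal/mol, 1.4 kcal/mol away, inside the margin.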